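The case under discussion is this one: `[NH2+:7](CCC)[C@:10]([C@]1(N=C2C=C(C(=O)C=C2C1)O)C)(OCC(F)(F)F)[O-:8].[nH:11]1cccc[c:2]1=[O:5]>>C(F)(CO[C@@:10]([OH:8])([C@]1(C)CC2C(=N1)C=C(C(=O)C=2)O)[NH:7]CCC)(F)F.c1[n:11][c:2](ccc1)[OH:5]`.

At first sight the forecaster thought of the pyridone as a shuttle working at both of its ends. The forecaster reasoned that a charge separation across only two bonds at C10 should be very costly. It reasoned that the alkoxide would be strongly basic and the ammonium a good acid. The forecaster concluded that the step should run strongly downhill, with an early transition state. The forecaster assumed that the pyridone would bridge and stabilise the two charges. It argued that zero-point loss of the two stretching modes should put the free-energy barrier beneath the electronic one.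

The forecaster also pictured the motion of the two hydrogens. The alkoxide was thought to be the strongest driving force. H11 should therefore move first, from N11 towards O8. Pyridonate character at O5 should then pull H7 from N7. The forecaster expected H11 to be roughly shared at the saddle point, somewhat past the midpoint. It expected H7 to be transferred to a lesser degree. The early character of the step should keep both transfers short of completion.

In the substrate N7 carries a formal positive charge and O8 a formal negative charge, and both atoms are bonded to C10. In the products neither atom bears a formal charge, and the other product is `n1c(cccc1)O`.

The drawing shows a proton relay by way of 2-pyridone that turns a zwitterionic tetrahedral adduct into the neutral one.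

A neural network potential named OrbMol v2 produced geometries and energies.

For the energy of this step, the scale is gas-phase free energy (Grimme's treatment of low modes, 298 K, 1 atm), from the minimum at the start of the path, unless noted; at the reactant end the molecules form a single complex.

The computation finds a barrier that comes to 3.4 kcal/mol. The blind forecast of 2.0 kcal/mol for the barrier was 1.4 kcal/mol too low. The path was followed from a single initial conformer.

Now the geometry. Two bonds to hydrogen break, with N11-H11 measuring 1.04 Å at the start of the path and N7-H7 measuring 1.04 Å at the path's start. Two bonds to hydrogen form, with O8-H11 at 1.00 Å at the path's end and H7-O5 measuring 0.99 Å at the path's end.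

For H11, the computed structure has N11-H11 measuring 1.38 Å at the saddle point and O8-H11 measuring 1.12 Å in the transition state. The forecast of 1.22 Å for O8-H11 ended up 0.10 Å too long.

The Wiberg bond orders were computed with GFN2-xTB. The same hydrogen has O8-H11 with a bond order of 0.54 at the transition state and N11-H11 with a bond order of 0.32. Two carbon-oxygen bonds also enter the account, with C10-O8 with a bond order of 1.10 and O5-C2 with a bond order of 1.35.

The other hydrogen is H7, which has H7-O5 with a bond order of 0.29 and N7-H7 with a bond order of 0.59. Its lengths in the calculation are H7-O5 measuring 1.37 Å in the transition state and N7-H7 measuring 1.17 Å at the saddle. The guess of 1.12 Å for N7-H7 turned out 0.05 Å too short. The potential mimics ωB97M-V/def2-TZVPD. A correction fitted to DFT on like steps lowered the energy of the saddle point by three tenths of a kcal/mol.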